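Student: How high is the barrier when `[CH3:9][CH2:6]O` hands two hydrogens to `C/[CH:3]=[CH:5]\N`, and what does the transition state look like?

Tutor: Let me begin with a forecaster who saw only the drawn structures. The forecaster pictured both hydrogens moving at once, with no ionic stop on the way. The drawing itself says which bonds are involved. H6 sits on C6, the carbon that bears the hydroxyl group, and H9 sits on the neighbouring methyl carbon C9. On the other molecule, C5 bears the amino group and C3 bears the methyl group. C6-H6 breaks and C9-H9 breaks, while H6-C3 forms and H9-C5 forms. The products are `C=CO` and `CCCN`.

On the height of the barrier, the forecaster reasoned that the hydroxyl group would give H6 some hydride character. It thought that the amino group would make C5 the end suited to receive a hydride, whereas H6 would be delivered to C3. The forecaster concluded that the polarities of the two molecules would not cooperate, so that charge separation should help the transition state hardly at all. It also judged that breaking two bonds to hydrogen in one cyclic event should be costly by nature, and it expected a high barrier on these grounds. On the position of the transition state, the forecaster argued that the cost of taking hydrogen from one molecule should roughly cancel the gain of saturating the other. It therefore expected a transition state in the middle of the path. Both forming bonds were expected to be clearly stretched there, and H6 was expected to be somewhat closer to C3 than H9 to C5.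

Now to what the calculation delivers. For the names used below, partner A is `[CH3:9][CH2:6]O`, which bears H6, C6, H9 and C9, and partner B is `C/[CH:3]=[CH:5]\N`, which bears C3 and C5. At the saddle point the reacting atoms form a ring of six atoms, and the path runs in one stage. Take the hydrogen from the carbinol carbon to begin with. The optimised structure has H6-C3 measuring 1.27 Å at the transition state, and the forecast of 1.42 Å for H6-C3 is 0.15 Å longer than the calculated value and counts as a hit. The bond it is leaving appears as C6-H6 measuring 1.54 Å. Turn then to the methyl hydrogen. Here the geometry shows H9-C5 measuring 1.56 Å. For this contact, the forecast of 1.46 Å for H9-C5 is 0.10 Å shorter than the calculated value and counts as a hit. Its old bond stands as C9-H9 measuring 1.26 Å.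

Lengths are one way of asking how far the transfer has come, and bond orders are another. A word on terms: by bond order is meant the Wiberg bond order in the IAO basis, by charge the IAO charge, at B3LYP-D3(BJ)/def2-SVP. For the carbinol hydrogen, H6-C3 has covered 62% of the way to its product bond order at the transition state, and C6-H6 has covered 64% of the way to its product bond order. For the methyl hydrogen, H9-C5 has covered 34% of the way to its product bond order, and C9-H9 has covered 36% of the way to its product bond order. Over the whole set, the four forming and breaking bonds have made 49% of their change in bond order on average. Regarding the place of the saddle point on the path, the blind forecast that the transition state would be central holds: this is a central transition state.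

That leaves your question about the height. The convention comes before any energy: what follows is electronic energy at M06-2X/def2-TZVP on geometries from B3LYP-D3(BJ)/def2-SVP in the gas phase wherever nothing else is named, with each barrier counted from the separated molecules. The two sides of the reaction are separated by a reaction energy of 2.5 kcal/mol in electronic energy between the separate, relaxed molecules of the two sides at M06-2X/def2-TZVP//B3LYP-D3(BJ)/def2-SVP in the gas phase. The climb to the saddle point comes out as a barrier of 56.1 kcal/mol in electronic energy above the separated molecules at M06-2X/def2-TZVP//B3LYP-D3(BJ)/def2-SVP in the gas phase. The blind forecast of 54.0 kcal/mol for the barrier in electronic energy above the separated molecules at M06-2X/def2-TZVP//B3LYP-D3(BJ)/def2-SVP in the gas phase lies 2.1 kcal/mol under the calculated value.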